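`C/[N:7]=[N+:5](\C)[N-:4]c1ccc(F)cc1.Br[C:1]#[CH:2]`

The bonds to look for are N7-C1, N4-C2, N7-N5 and C1-C2, in this reaction as drawn: `C/[N:7]=[N+:5](\C)[N-:4]c1ccc(F)cc1.Br[C:1]#[CH:2]>>C[N:7]1[N:5](C)[N:4](c2ccc(F)cc2)[CH:2]=[C:1]1Br`. The step drawn here, read from left to right, is a 1,3-dipolar cycloaddition of an azimine to an alkyne.

N7-C1 and N4-C2 have to be made, and neither is there in the starting materials. No bond breaks outright; what gives way is multiple bonding. N7-N5 drops to a single bond, and C1-C2 drops from a triple to a double bond. N5-N4 is drawn as a single bond on both sides of the arrow.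

The azimine, `C/[N:7]=[N+:5](\C)[N-:4]c1ccc(F)cc1`, is a chain of three nitrogens. N7 is the end that carries a methyl group, and it is double-bonded to N5. N5, the middle nitrogen, carries a second methyl group and the formal plus charge. N4, the other end, carries the formal minus charge and a para-fluorophenyl group. The alkyne, `[CH:2]#[C:1]Br`, is bromoacetylene: C1 carries the bromine and C2 carries a hydrogen. The drawing pairs the ends this way: N7, with its methyl group, goes to C1, with its bromine, and N4, with its aryl group, goes to C2, with its hydrogen.

At the saddle point the reacting atoms N7, N5, N4, C2 and C1 form a ring of five atoms.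

The product, `C[N:7]1[C:1](Br)=[CH:2][N:4](c2ccc(F)cc2)[N:5]1C`, is a neutral five-membered ring of three adjacent nitrogens and two carbons, with no formal charges. Its new bonds tie the bromine-bearing C1 to N7 and the hydrogen-bearing C2 to N4.

Counted from the separated molecules: electronic energies, gas phase, geometries from B3LYP-D3(BJ)/def2-SVP throughout. This step's barrier reads 11.4 kcal/mol at B3LYP-D3(BJ)/def2-SVP and 15.1 kcal/mol at B3LYP-D3(BJ)/def2-TZVP, a move by +3.7 kcal/mol. Of its class 255 steps are computed alike: for them that move has a median of +5.2 kcal/mol, and eight of ten lie between +3.7 kcal/mol and +6.3 kcal/mol: this step lies at the lower edge of that span. In eight of ten or more of these steps the class's median, added to the barrier at B3LYP-D3(BJ)/def2-SVP, gave the barrier at B3LYP-D3(BJ)/def2-TZVP to within 1.5 kcal/mol: on a next step of the class computed alike allow for that much. Held against this step: the sum, 16.6 kcal/mol, lies 1.5 kcal/mol from the barrier at B3LYP-D3(BJ)/def2-TZVP, 15.1 kcal/mol: inside the allowance.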